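We start at the reactant end of the path, with two separate molecules on the board and the whole step written out: `C=C/[CH:4]=[N+:8](/C)[O-:6].FC(F)(F)[C:7]1=[CH:3]CCC1>>C=C[C@@H:4]1[N:8](C)[O:6][C@H:3]2CCC[C@@:7]12C(F)(F)F`.

Let us read the left-hand side atom by atom. In the first molecule, C4 carries a vinyl group and a hydrogen, and it is double-bonded to N8. N8 carries a methyl group and the formal positive charge. O6 is bonded to N8 and carries the formal negative charge. The second molecule is a carbon ring with one double bond, and that double bond joins C7 to C3. C7 carries the trifluoromethyl group, and C3 carries a hydrogen.

Now the right-hand side. C4 still has its vinyl group, and it is now bonded to C7. O6 is now bonded to C3, and it remains attached to N8. A new ring therefore runs through C4, N8, O6, C3 and C7, and it shares the C7-C3 edge with the carbon ring. C7 ends up bonded to four carbons. Two bonds form, C4-C7 and O6-C3. C4-N8 drops to a single bond, and C7-C3 drops to a single bond.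

The step drawn here, read from left to right, is a 1,3-dipolar cycloaddition of a nitrone to an alkene.

The ring that holds the reacting double bond sits under the dipole's middle atom, and the group on that ring's reacting carbon points away from that atom.

We need two conventions on the board for the walk along the path: unless something else is named, an energy here is an electronic energy at B3LYP-D3(BJ)/def2-SVP in the gas phase and a barrier is counted from the complex of the two partners. Bond orders are Wiberg bond orders in the IAO basis. The path has a single stage.

The atoms to watch are C4 and C7 on one side, and O6 and C3 on the other. At 25% of the stretch of the path in which the bonds change, the electronic energy at B3LYP-D3(BJ)/def2-SVP in the gas phase is 17.1 kcal/mol above the complex of the two partners, with C4-C7 at 2.63 Å (bond order 0.09), O6-C3 at 2.27 Å (0.15).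

Where does the transition state lie? The transition state is reached at 54% of the stretch of the path in which the bonds change.

And how does it rate by the bond orders, early, central or late? Early or late is judged here by the bond orders: on average the two forming bonds have come 43% of their way at the transition state (early under 40%, late over 60%), which makes it central; the place on the way, in per cent of the stretch, is a second measure.

How high does the saddle point stand? The calculation gives a 24.4 kcal/mol barrier at B3LYP-D3(BJ)/def2-SVP in the gas phase, in electronic energy, above the complex of the two partners. Beside it we write a 26.8 kcal/mol barrier at ωB97M-V/def2-TZVP//B3LYP-D3(BJ)/def2-SVP in the gas phase, in electronic energy, above the complex of the two partners.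

What do C4-C7 and O6-C3 look like at the saddle point? At 54% of the stretch of the path in which the bonds change, the electronic energy at B3LYP-D3(BJ)/def2-SVP in the gas phase is 24.4 kcal/mol above the complex of the two partners, with C4-C7 at 2.25 Å (bond order 0.36), O6-C3 at 1.95 Å (0.45).

From the point at 54% of that stretch the energy has 41.8 kcal/mol yet to fall to the minimum at the product end of the path.

The step as a whole has a reaction energy of -17.4 kcal/mol at B3LYP-D3(BJ)/def2-SVP in the gas phase, in electronic energy, between the minima at the two ends of the path. This step's reaction energy is better taken from ωB97M-V/def2-TZVP, which on the same geometries gives -26.9 kcal/mol.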